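The forecaster in this case could see two structures, the bonds that change, the level, the medium and what was asked; it could see no number of the calculation. The heights along the path, the lengths at the saddle point and the bond orders there all lay outside its view.

The step as drawn is `C=C[C:3]#[N+:1][O-:4].CCOC(=O)[C:2]#[CH:6]>>C=C[c:3]1[n:1][o:4][cH:6][c:2]1C(=O)OCC`. As drawn, from left to right, this step is a 1,3-dipolar cycloaddition of a nitrile oxide to an alkyne. Partner A is `C=C[C:3]#[N+:1][O-:4]`, which bears N1, C3 and O4, and partner B is `[CH:6]#[C:2]C(=O)OCC`, which bears C2 and C6.

In partner A the vinyl group stands on C3, C3 is triple-bonded to N1, and N1 carries O4. The drawing puts a formal positive charge on N1 and a formal negative charge on O4. In partner B the ester group stands on C2, and C6 is the terminal alkyne carbon with its hydrogen. The bonds C3-C2 and O4-C6 form, so a five-membered ring closes through N1, O4, C6, C2 and C3. The vinyl group and the ester group stay on as substituents of that ring, on C3 and on C2, and the hydrogen stays on C6.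

The forecaster reasoned that the ester group should activate the alkyne and that the vinyl group should conjugate with the dipole. It concluded that the barrier should stay in check on both counts. Both forming bonds were expected to be long at the transition state. The forecaster reasoned that C3-C2 should be the shorter of the two and that O4-C6 should lag behind. It argued that carbon-carbon overlap should be stronger and that C3 should be the more reactive terminus. The forecaster reasoned that a strongly exothermic step should reach its transition state with the new bonds still short of their final form, and it judged that transition state to be early.

Energies come next. Here the level is PBE0-D3(BJ)/def2-TZVP//B3LYP-D3(BJ)/def2-SVP in the gas phase, energies are told in electronic energy with zero-point energy and a barrier is measured from the separated molecules, save where something else is named. For the step as a whole the calculation arrives at a reaction energy that comes to -84.5 kcal/mol between the separate, relaxed molecules of the two sides, in electronic energy with zero-point energy at PBE0-D3(BJ)/def2-TZVP//B3LYP-D3(BJ)/def2-SVP in the gas phase.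

The question of height follows. In electronic energy the climb comes out as a 7.9 kcal/mol barrier above the separated molecules, in electronic energy at B3LYP-D3(BJ)/def2-SVP in the gas phase. Continuum media enter at this stage: at B3LYP-D3(BJ)/def2-SVP, in electronic energy, the SMD (solvation model based on density) continuum model of toluene in place of the gas phase raises the barrier, counted from the separated molecules, by 2.2 kcal/mol. For the second medium, at B3LYP-D3(BJ)/def2-SVP, in electronic energy, the SMD (solvation model based on density) continuum model of acetonitrile in place of the gas phase raises the barrier, counted from the separated molecules, by 2.8 kcal/mol. Across functionals and basis sets, with the saddle point and the minima on both sides kept as optimised at B3LYP-D3(BJ)/def2-SVP, the barrier in electronic energy with zero-point energy above the separated molecules in the gas phase comes to 8.6 kcal/mol at B3LYP-D3(BJ)/def2-SVP, 7.0 kcal/mol at B3LYP-D3(BJ)/6-31G(d), 11.5 kcal/mol at B3LYP-D3(BJ)/def2-TZVP, 15.5 kcal/mol at M06-2X/def2-TZVP and 11.0 kcal/mol at PBE0-D3(BJ)/def2-TZVP. The blind forecast of 13.0 kcal/mol for the barrier in electronic energy with zero-point energy above the separated molecules at PBE0-D3(BJ)/def2-TZVP//B3LYP-D3(BJ)/def2-SVP in the gas phase turned out 2.0 kcal/mol too high, which counts as a hit.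

The cost at the saddle point can then be divided between the partners. The electronic distortion energy of partner B at B3LYP-D3(BJ)/def2-SVP in the gas phase, 7.1 kcal/mol, is smaller than that of partner A, 17.2 kcal/mol. Opposite these costs stands an electronic interaction energy of -16.5 kcal/mol between the two distorted partners at the transition state at B3LYP-D3(BJ)/def2-SVP in the gas phase. The frontier orbitals of partner A are the HOMO of partner A at -6.8 eV at B3LYP-D3(BJ)/def2-SVP and the LUMO of partner A at -1.6 eV at B3LYP-D3(BJ)/def2-SVP. In the pairing of the two partners, the gap from the HOMO of partner B to the LUMO of partner A at B3LYP-D3(BJ)/def2-SVP, 6.2 eV, is larger than the gap from the HOMO of partner A to the LUMO of partner B at B3LYP-D3(BJ)/def2-SVP, 5.4 eV.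

Then the geometry. The finished ring has C3-C2 measuring 1.44 Å at the product end of the path and O4-C6 measuring 1.33 Å. The saddle point itself shows C3-C2 measuring 2.28 Å at the transition state. The forecast of 2.20 Å for C3-C2 turned out 0.08 Å too short, which counts as a hit. For the carbon-oxygen bond, the optimised structure has O4-C6 measuring 2.20 Å. The forecast of 2.45 Å for O4-C6 turned out 0.25 Å too long. The guess that C3-C2 would be the shorter of the two forming bonds did not hold.

The last question concerns how far the bonds have come. For bonding and charge, bond orders are Wiberg bond orders in the IAO basis and charges are IAO charges, at B3LYP-D3(BJ)/def2-SVP. The two forming bonds stand at a C3-C2 bond order of 0.24 at the transition state and an O4-C6 bond order of 0.25. Inside the partners the same structure has an N1-O4 bond order of 1.41, a C3-N1 bond order of 2.10 and a C2-C6 bond order of 2.55. On charge, partner A has given up 0.05 e of charge at the transition state, and partner B has taken up 0.05 e of charge at the transition state. Along the path the bonds change in one stage. The saddle point has a synchronicity of 0.99 at the transition state. C3-C2 and O4-C6 are about equally far along at the transition state. The two forming bonds have made 20% of their change in bond order on average at the transition state. As to where the saddle point lies on the path, the blind forecast that the transition state would be early holds: the saddle point is early.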